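`CCOC(=O)/[CH:2]=[CH:1]/[CH:6]=[CH:9]\[CH:7]=[C:5]=O`

What sits on the reacting atoms? C2, at one end of the chain, carries the ethyl ester group and a single hydrogen. C5, at the other end, carries no hydrogen at all: it is the ketene carbon, double-bonded to the oxygen and to C7. The four carbons between them, C1, C6, C9 and C7, each bear one hydrogen and nothing else. Those are all the substituents the drawing shows. The reaction as drawn: `CCOC(=O)/[CH:2]=[CH:1]/[CH:6]=[CH:9]\[CH:7]=[C:5]=O>>CCOC(=O)[C@@H:2]1[CH:1]=[CH:6][CH:9]=[CH:7][C:5]1=O`.

As drawn, from left to right, this step is a six-electron ring closure of a dienylketene to a cyclohexa-2,4-dienone.

Which bonds have to change? One bond is new: C5-C2 forms, and nothing breaks. C1-C2 drops to a single bond, as do C9-C6 and C5-C7. C6-C1 rises to a double bond, as does C7-C9. The carbon-oxygen double bond is drawn on both sides of the arrow. The drawn product has a six-membered ring. C2 becomes a ring carbon that keeps the ester group and its hydrogen, and C5 becomes the ketone carbon of that ring.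

What could be said from the drawing alone? The forecaster reasoned that the closure should be easy because the ketene carbon should be highly electrophilic and geometrically small. It expected the ester group on C2 to help slightly. It guessed a figure for the barrier on those grounds. The forecaster pictured a strongly exothermic change from a cumulated ketene to a cyclic conjugated ketone, so the transition state should come early. The forming bond should still be long at that point. The forecaster assumed that the new bond would form in one concerted motion with the shifts along the chain. The path should then run in one stage through a single saddle.

Each of those claims now needs its number. Three things have to be known: how high the saddle stands, where it lies along the path, and how many stages the path has. Before a number can be read, it has to be clear what it counts. Barriers are counted from the minimum at the reactant end of the path; unless something else is named they are given in electronic energy, in the gas phase, at B3LYP-D3(BJ)/def2-SVP. Bond orders are Wiberg bond orders in the IAO basis.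

Start with the atoms that must meet. What separates C5 from C2 near the beginning of the stretch, and what is the energy there? At 1% of the stretch of the path in which the bonds change the electronic energy at B3LYP-D3(BJ)/def2-SVP in the gas phase is 2.9 kcal/mol above the minimum at the reactant end of the path, with C5-C2 at 2.59 Å (bond order 0.07).

Next comes the top of the climb. How high is it? Here the calculation gives a barrier in electronic energy above the minimum at the reactant end of the path at B3LYP-D3(BJ)/def2-SVP in the gas phase that comes to 5.8 kcal/mol. Beside it stands a barrier in electronic energy above the minimum at the reactant end of the path at ωB97M-V/def2-TZVP//B3LYP-D3(BJ)/def2-SVP in the gas phase that comes to 9.2 kcal/mol. The blind forecast of 12.0 kcal/mol for the barrier in electronic energy above the minimum at the reactant end of the path at B3LYP-D3(BJ)/def2-SVP in the gas phase came out 6.2 kcal/mol too high.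

Where along the stretch does the saddle lie? The transition state comes at 36% of the stretch of the path in which the bonds change. The new bond has its own marker: C5-C2 is half changed at 54% of that stretch. As for the position of the saddle, the blind forecast that the transition state would be early holds: judged by how far the bond changes have come, the transition state is early.

How many stages does the path have? The forecast that the path would run in one stage holds: the path runs in one stage.

What remains is the far end of the stretch. The question there is where C5 and C2 stand and what the energy has become. At 99% of the stretch of the path in which the bonds change the electronic energy at B3LYP-D3(BJ)/def2-SVP in the gas phase is 16.6 kcal/mol below the minimum at the reactant end of the path, with C5-C2 at 1.64 Å (bond order 0.87). Note that the point at 99% of that stretch is not the path's end: its energy stands 5.4 kcal/mol above the minimum at the product end of the path. The step as a whole has a reaction energy of -22.0 kcal/mol in electronic energy between the minima at the two ends of the path at B3LYP-D3(BJ)/def2-SVP in the gas phase.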